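Let me read the drawings. The chloro member is `C/[CH:5]=[CH:4]/[CH:2]=[CH:1]/Cl.c1coc([CH:7]=[O:6])n1>>C[C@H:5]1[CH:4]=[CH:2][C@@H:1](Cl)[O:6][C@@H:7]1c1ncco1`. The acetoxy member is `CC(=O)O/[CH:1]=[CH:2]/[CH:4]=[CH:5]/C.c1coc([CH:7]=[O:6])n1>>CC(=O)O[C@@H:1]1[CH:2]=[CH:4][C@H:5](C)[C@@H:7](c2ncco2)[O:6]1`. Both use the aldehyde `[O:6]=[CH:7]c1ncco1`, with the oxazole ring on C7 and the oxygen O6. Both dienes run C1, C2, C4, C5, and C5 carries a methyl group. C1 carries the group I am changing: a chlorine atom in one member, an acetoxy group, joined through its oxygen, in the other. Nothing else differs.

Now the bonds. C5-C7 forms. C1-O6 forms. C7 and O6 are joined, and the diene links C1 to C5, so a ring of six atoms closes. C7-O6, C1-C2 and C4-C5 each drop to a single bond, and C4-C2 rises to a double bond.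

I place the change. It stands directly on C1, an atom that gains a bond. The methyl group on C5 and the oxazole ring on C7 are common to both members.

That leaves me three open questions. What does the swap do to the barrier? What does it do at C1 and O6, the two ends of one new bond? And does anything reach C5-C7, at the other end of the diene?

I take the barrier now. The level is ωB97M-V/def2-TZVP//B3LYP-D3(BJ)/def2-SVP in the gas phase, the energies are given in electronic energy and a barrier is counted from the separated molecules, unless something else is named. Each member's transition state is the exo one; the endo paths are not compared here. Going from the chloro member to the acetoxy member lowers the barrier in electronic energy above the separated molecules at ωB97M-V/def2-TZVP//B3LYP-D3(BJ)/def2-SVP in the gas phase by 4.6 kcal/mol, from 22.9 kcal/mol to 18.3 kcal/mol.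

I have my number. On to the transition states, one bond at a time. By bond order is meant the Wiberg bond order in the IAO basis, by charge the IAO charge, at B3LYP-D3(BJ)/def2-SVP. The transition state is central in both members.

The changed group stands on C1. The bond to ask about now is C1-O6. What charge sits on its carbon end? The charge on C1 at the transition state of the acetoxy member, 0.20 e, is more positive than that at the transition state of the chloro member, 0.00 e. I note that and turn to the oxygen end, where I find O6 with a charge of -0.42 e at the transition state of the chloro member, and beside it O6 with a charge of -0.44 e at the transition state of the acetoxy member.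

Now C5-C7, and how evenly the two new bonds change. The two members are about the same in the mean share of their change in bond order that the two forming bonds have made, the charge on C5, the charge on C7 and the synchronicity, all at the transition state.

Where does the step end, once the ring is closed? The reaction energy in electronic energy between the separate, relaxed molecules of the two sides at ωB97M-V/def2-TZVP//B3LYP-D3(BJ)/def2-SVP in the gas phase for the chloro member, -31.8 kcal/mol, and that for the acetoxy member, -32.7 kcal/mol, are about the same.

I go back to the two barriers once more. The barrier in electronic energy above the separated molecules at B3LYP-D3(BJ)/def2-SVP in the gas phase for the acetoxy member, 13.7 kcal/mol, is lower than that for the chloro member, 18.1 kcal/mol.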